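Here is what the forecaster could see, along with the level and the medium: `C1[N:5](CC[C@@H]1NC(c1ccc(Cl)cc1)=O)[C@H]1CCC[C@@H]1C.c1c(ccc(c1)F)[CH2:1][Br:7]>>C[C@H]1CCC[C@@H]1[N@+:5]1([CH2:1]c2ccc(F)cc2)CC[C@H](NC(=O)c2ccc(Cl)cc2)C1.[Br-:7]`. What it could not see was any number from the calculation.

So what can you read off the drawing? The substrate has a five-membered ring holding a nitrogen, a second five-membered ring bearing a methyl group, and an amide side chain with a chlorinated benzene ring. The nitrogen of the first ring is N5. The fluorobenzyl bromide carries C1, a methylene carbon, and Br7 sits on that carbon. Two neutral molecules stand on the left of the arrow, and a cation and a bromide ion stand on the right. N5-C1 forms and C1-Br7 breaks. The change drawn is a halide displacement at carbon by a tertiary amine.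

What would you expect if this were all you had? The forecaster reasoned that N5 should attack C1 from the rear and expel bromide. It reasoned that a charged pair arising from neutral molecules should get help only from its own attraction. The forecaster thought that this should leave C1-Br7 strongly stretched at the transition state. It also reasoned that the branched ring on N5 should make a fourth bond costly, and that N5-C1 should stay somewhat long for a bond to carbon. The forecaster argued that the ring next to C1 should help and that bromide should leave readily. For the height, the forecaster reasoned that the cost of joining two molecules should come on top of an electronic barrier.

Now open the calculation. The source of the energies and coordinates is the neural network potential OrbMol v2. Note that the zero is the separate molecules, with gas-phase free energy (low modes after Grimme, 298 K, 1 atm), unless noted.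

Begin with the bond that breaks. You find C1-Br7 at 1.96 Å at the start of the path and C1-Br7 measuring 2.61 Å in the transition structure. The forecast of 2.50 Å for C1-Br7 is 0.11 Å shorter than the calculated value.

Now the bond that forms. Here the optimised structure has N5-C1 measuring 1.99 Å in the transition structure. The forecast of 2.05 Å for N5-C1 is 0.06 Å longer than the calculated value. On the other side of the arrow you read N5-C1 measuring 1.54 Å in the path's last minimum.

What angle do the three reacting atoms make? You get N5-C1-Br7 at 159° in the transition state.

One definition comes next: GFN2-xTB provided both the charges and the Wiberg bond orders. What do the two changing bonds look like in those terms? The calculation assigns a bond order of 0.35 for N5-C1 at the saddle and a bond order of 0.43 for C1-Br7.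

And how high is the climb? The calculation arrives at a 33.9 kcal/mol barrier. The blind guess of 28.0 kcal/mol for the barrier lies 5.9 kcal/mol under the calculated value. The barrier belongs to a single starting conformer. The potential aims to copy ωB97M-V in def2-TZVPD.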